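How high is the barrier when the phthalimide oxyl takes a hydrogen from this aminothiazole substrate, and where does that hydrogen sit at the transition state?

Let us begin with the drawn structures: `n1[c:1]2c(C[C@H](C[CH2:7]2)NC(c2[nH]c3c(cc(F)cc3)c2)=O)sc1N.c1cc2c(cc1)C([N:4](C2=O)[O:6])=O>>[c:1]12c(C[C@H](C[CH:7]2)NC(=O)c2[nH]c3c(c2)cc(cc3)F)sc(N)n1.c12c(C([N:4]([OH:6])C2=O)=O)cccc1`. The substrate fuses a five-membered thiazole ring, which carries an amino group, to a six-membered ring. H7 sits on the ring methylene carbon C7, and C7 is bonded to C1 of the thiazole ring. In the phthalimide oxyl, O6 sits on N4, and N4 stands between two carbonyl groups. Between the two sides of the drawing, C7-H7 breaks and H7-O6 forms.

The reaction is a hydrogen atom transfer to the phthalimide N-oxyl radical.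

The forecaster had the drawings, the bonds that change, the method and the questions, but no number. The forecaster reasoned that the radical left on C7 would delocalise into the thiazole ring. It reasoned that the amino group should stabilise that radical further and weaken the carbon-hydrogen bond. The forecaster expected the step to be close to thermoneutral. The forecaster thought that some polar character at the saddle point should lower the barrier somewhat. The forecaster expected a free energy barrier a little above the electronic barrier because the transition state should lose soft motions and need a fairly linear arrangement of carbon, hydrogen and oxygen. It also reasoned that contacts between the partners should be partly given up at the saddle point and should raise the barrier slightly further. The forecaster expected a transition state near the midpoint because the energy change should be small. It also expected the hydrogen to sit slightly closer to oxygen in absolute terms because oxygen-hydrogen bonds should be intrinsically shorter than carbon-hydrogen bonds.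

Now to the calculation: the scale is gas-phase free energy (298 K and 1 atm, Grimme's treatment of low modes), from the complex of both partners. Behind both geometries and energies stands OrbMol v2, a neural network potential. The potential was built to copy ωB97M-V with def2-TZVPD. A small network taught on related steps at the potential's target DFT level corrected the electronic energies.

For the step as drawn, the calculation gives a barrier that comes to 17.2 kcal/mol. The blind guess of 13.0 kcal/mol for the barrier proved 4.2 kcal/mol too low. The step as a whole comes with an energy of reaction of -0.4 kcal/mol from one end of the path to the other, the products lying together as one complex. Only one starting arrangement and conformer of the partners was followed.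

Now the geometry, beginning with the two bonds beside the reacting atoms. In the substrate's ring, the optimised structures have C1-C7 at 1.50 Å at the reactant end of the path, C1-C7 measuring 1.45 Å at the saddle and C1-C7 measuring 1.38 Å at the product end. In the oxyl, they have an N4-O6 distance of 1.25 Å at the path's start, N4-O6 measuring 1.32 Å in the transition state and N4-O6 measuring 1.36 Å at the end of the path.

What about the hydrogen itself? The carbon side shows C7-H7 at 1.09 Å at the path's reactant end and C7-H7 measuring 1.30 Å in the transition state. The guess of 1.31 Å for C7-H7 came out 0.01 Å too long. The oxygen side shows H7-O6 measuring 0.99 Å at the product end and H7-O6 measuring 1.26 Å in the transition state. The guess of 1.20 Å for H7-O6 turned out 0.06 Å too short. A hydrogen bond that is not drawn joins the former H7 to a ring nitrogen (one bond from C1) at the end. The correction enters the electronic energy only, and the thermal terms are the potential's own.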